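`C/[N+:1]([CH2-:4])=[CH:9]/[C:7](C)=O.COCC[C:3]#[CH:6]`

What happens to the barrier of this cycloaddition when one group on the alkyne is swapped, and which other quantity changes along with it?

Let us begin with that one position: the group on the methylene carbon attached to C3 of the alkyne. Five groups are tried there. The methoxymethyl group gives `C#CCCOC`, the methoxycarbonyloxy group `C#CCOC(=O)OC`, the trifluoromethoxy group `C#CCOC(F)(F)F`, the oxazol-2-yl group `C#CCc1ncco1` and the 3-furyl group `C#CCc1ccoc1`. In each of them one methylene carbon stands between the group and the triple bond, and the partner molecule stays the same in all five. Look at the atom that touches that methylene, and the groups sort themselves. The methoxycarbonyloxy and trifluoromethoxy groups are joined through oxygen. The oxazol-2-yl and 3-furyl groups are five-membered rings joined through a ring carbon; in the oxazol-2-yl ring that carbon sits between the ring oxygen and the ring nitrogen, and in the 3-furyl ring it has only carbon neighbours within the ring. The methoxymethyl group is joined through an open-chain carbon, with oxygen as the second atom of the group.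

Now the reaction that all five share, drawn here for the methoxymethyl member: `C/[N+:1]([CH2-:4])=[CH:9]/[C:7](C)=O.COCC[C:3]#[CH:6]>>COCC[C:3]1=[CH:6][C@H:9]([C:7](C)=O)[N:1](C)[CH2:4]1`. The azomethine ylide `[CH2-:4]/[N+:1](C)=[CH:9]\[C:7](C)=[O:10]` carries a positive charge on N1 and a negative charge on C4, and N1 is double-bonded to C9, which bears the acetyl group. The alkyne brings C3 and C6, and C6 is the terminal carbon with its hydrogen. Two bonds form: C9 joins C6, and C4 joins C3. The triple bond C6-C3 ends as a double bond, and the double bond N1-C9 ends as a single bond. The product as drawn holds a five-membered ring made of one nitrogen and four carbons. The varied group ends up attached to that ring by way of its methylene carbon, at C3.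

Three questions lie open. How high is the barrier in each member? How far have C9-C6 and C4-C3 come at the transition state? Which other quantity goes along with the barrier?

For the energies, the level is ωB97M-V/def2-TZVP//B3LYP-D3(BJ)/def2-SVP in the gas phase, the energies are given in electronic energy and a barrier is counted from the separated molecules, unless something else is named. How high, then, is each climb? In rising order of the barrier in electronic energy above the separated molecules at ωB97M-V/def2-TZVP//B3LYP-D3(BJ)/def2-SVP in the gas phase: the trifluoromethoxy member, 2.6 kcal/mol, and the methoxycarbonyloxy member, 2.9 kcal/mol, about the same; the oxazol-2-yl member, 4.6 kcal/mol, and the 3-furyl member, 5.3 kcal/mol, about the same; the methoxymethyl member, 8.5 kcal/mol. The members cover a range of 5.9 kcal/mol between the lowest and the highest value of the barrier in electronic energy above the separated molecules at ωB97M-V/def2-TZVP//B3LYP-D3(BJ)/def2-SVP in the gas phase in the series. Beside it stands a range of 5.5 kcal/mol between the lowest and the highest value of the barrier in electronic energy above the separated molecules at B3LYP-D3(BJ)/def2-SVP in the gas phase in the series.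

Now to the saddle point itself. Bond orders are Wiberg bond orders in the IAO basis and charges are IAO charges, at B3LYP-D3(BJ)/def2-SVP. How far has the reaction come there? The transition state is early in all five members.

Take the distances one at a time. C9-C6 is the bond that reaches the terminal carbon of the alkyne. In rising order of the length of C9-C6 at the transition state: the methoxycarbonyloxy member, 2.40 Å; the trifluoromethoxy member, 2.46 Å; the 3-furyl member, 2.50 Å, and the methoxymethyl member, 2.50 Å, and the oxazol-2-yl member, 2.50 Å, about the same.

Does the barrier go along with the C9-C6 distance?

Among the five members, in every pair that differs in both, the lower barrier in electronic energy above the separated molecules at ωB97M-V/def2-TZVP//B3LYP-D3(BJ)/def2-SVP in the gas phase goes with the shorter C9-C6 distance at the transition state; in two further pairs the barrier differs though that distance does not.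

C4-C3 is the bond that reaches the carbon carrying the side chain. In rising order of the length of C4-C3 at the transition state: the methoxymethyl member, 2.26 Å, and the oxazol-2-yl member, 2.27 Å, and the 3-furyl member, 2.28 Å, about the same; the trifluoromethoxy member, 2.36 Å; the methoxycarbonyloxy member, 2.42 Å.

And does the barrier go along with the C4-C3 distance?

Among the five members, in every pair that differs in both, the lower barrier in electronic energy above the separated molecules at ωB97M-V/def2-TZVP//B3LYP-D3(BJ)/def2-SVP in the gas phase goes with the longer C4-C3 distance at the transition state; in two further pairs the barrier differs though that distance does not.

Now the two members whose group is joined through oxygen. Which of their two new bonds has come further? C4-C3 and C9-C6 are about equally far along at the transition state of the trifluoromethoxy member, and at the transition state of the methoxycarbonyloxy member, C4-C3 and C9-C6 are about equally far along.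

Charges come next. C3 is the reacting atom that carries the side chain. What charge does it hold at the saddle point? In rising order of the charge on C3 at the transition state: the methoxycarbonyloxy member, -0.10 e, and the trifluoromethoxy member, -0.10 e, about the same; the oxazol-2-yl member, -0.07 e, and the 3-furyl member, -0.06 e, and the methoxymethyl member, -0.06 e, about the same. Its neighbour C6 holds a charge of -0.25 e on C6 at the transition state of the methoxymethyl member, a charge of -0.22 e on C6 at the transition state of the trifluoromethoxy member and a charge of -0.22 e on C6 at the transition state of the methoxycarbonyloxy member. The two ring-bearing groups give a charge of -0.23 e on C6 at the transition state of the oxazol-2-yl member and a charge of -0.25 e on C6 at the transition state of the 3-furyl member.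

That leaves the two ends of the whole reaction, the alkyne and ylide on one side and the ring on the other. The calculation gives a reaction energy of -69.7 kcal/mol in electronic energy between the separate, relaxed molecules of the two sides at ωB97M-V/def2-TZVP//B3LYP-D3(BJ)/def2-SVP in the gas phase for the methoxymethyl member. Next comes a reaction energy of -74.0 kcal/mol in electronic energy between the separate, relaxed molecules of the two sides at ωB97M-V/def2-TZVP//B3LYP-D3(BJ)/def2-SVP in the gas phase for the methoxycarbonyloxy member. The trifluoromethoxy group brings a reaction energy of -74.7 kcal/mol in electronic energy between the separate, relaxed molecules of the two sides at ωB97M-V/def2-TZVP//B3LYP-D3(BJ)/def2-SVP in the gas phase for the trifluoromethoxy member. Among the ring-bearing groups there is a reaction energy of -73.2 kcal/mol in electronic energy between the separate, relaxed molecules of the two sides at ωB97M-V/def2-TZVP//B3LYP-D3(BJ)/def2-SVP in the gas phase for the oxazol-2-yl member. Then comes a reaction energy of -72.7 kcal/mol in electronic energy between the separate, relaxed molecules of the two sides at ωB97M-V/def2-TZVP//B3LYP-D3(BJ)/def2-SVP in the gas phase for the 3-furyl member.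

Does the reaction energy go along with the barrier here?

Among the five members, in every pair that differs in both, the lower barrier in electronic energy above the separated molecules at ωB97M-V/def2-TZVP//B3LYP-D3(BJ)/def2-SVP in the gas phase goes with the lower reaction energy between the separate, relaxed molecules of the two sides; in one further pair the barrier differs though the reaction energy does not.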